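Which bonds have to be made and which broken in `COC(=O)c1ccc(-[c:9]2[n:6][n:4][cH:10][n:2][n:11]2)cc1.[CH:3]#[CH:5]>>COC(=O)c1ccc([C@:9]23[N:6]=[N:4][C@H:10]([N:2]=[N:11]2)[CH:5]=[CH:3]3)cc1`?

The step drawn here, read from left to right, is a Diels-Alder reaction of an azine with an alkyne.

Two bonds form, C9-C3 and C10-C5, and none breaks: each atom of the azine ring keeps both of its ring neighbours.

What are the two molecules? The azine is a six-membered ring of two carbons and four nitrogens, running C9, N6, N4, C10, N2, N11. Its partner is acetylene, with C3 and C5 joined by a triple bond and one hydrogen on each carbon.

What sits at the reacting atoms? C9 bears a benzene ring, which carries a methyl ester group para to its link with C9. C10 bears a hydrogen. N6 and N11 flank C9, and N4 and N2 flank C10.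

What happens to the bonds already there? C9-N6, C9-N11, N4-C10 and N2-C10 each drop to a single bond. N6-N4 rises to a double bond, and so does N11-N2. C3-C5 drops from a triple to a double bond.

What is new in the product? It is a bicycle: C9 and C10 are bridgeheads joined by three bridges of two atoms each, and the bridge of C3 and C5 is the new one. C9 now holds its aryl group and three ring bonds, C10 its hydrogen and three ring bonds.

Electronic energies in the gas phase, barriers from the separated molecules; both levels on geometries from B3LYP-D3(BJ)/def2-SVP.

The barrier of this step: 14.0 kcal/mol at B3LYP-D3(BJ)/def2-SVP; 17.1 kcal/mol at ωB97M-V/def2-TZVP; the move, +3.1 kcal/mol.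

The moves of 182 steps computed alike in its class have the median +4.5 kcal/mol; eight of ten are found in the span from +3.6 kcal/mol to +5.9 kcal/mol: this step lies under the lower end of that span.

What carries over to a next step computed alike is the barrier at B3LYP-D3(BJ)/def2-SVP plus the class's median, with an allowance of 1.4 kcal/mol, as an estimate of the barrier at ωB97M-V/def2-TZVP: eight of ten or more of the counted steps lay inside.

This step's own barriers, 14.0 kcal/mol at B3LYP-D3(BJ)/def2-SVP and 17.1 kcal/mol at ωB97M-V/def2-TZVP, differ by 3.1 kcal/mol; the class's median added gives a sum of 18.5 kcal/mol, 1.4 kcal/mol away: within the allowance; that allowance is the span's longer side from the median: a step can lie beyond the end nearer the median and within the allowance.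

This step is one of the 182 steps counted.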